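How high is the barrier for `COC[C@H]1[C@H](C(=O)OC)[C@H:2]2[CH:8]=[CH:7][C@@H:4]1[C:3](=O)[O:1]2>>O=[C:3]=[O:1].COC[C@H]1[C@H](C(=O)OC)[CH:2]=[CH:8][CH:7]=[CH:4]1`, and how far have the two breaking bonds come at the transition state?

On seeing only the structures, the forecaster reasoned that the bridged lactone ring should split into carbon dioxide and a cyclohexadiene. As drawn, from left to right, this step is a retro-Diels-Alder loss of carbon dioxide from the bicyclic adduct of a 2-pyrone and an alkene.

Let us read the drawing slowly, as that reasoning did. A six-membered carbocycle carries a bridge of two atoms, C3 and O1. C3 is attached to C4, and O1 is attached to C2. The methoxymethyl group stands on the ring carbon next to C4, and the ester group stands on the ring carbon next to C2. Two bonds break, C4-C3 and C2-O1. On the way to the products, C4-C7 and C8-C2 each rise to a double bond, C7-C8 drops to a single bond, and O1-C3 rises to a double bond.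

The forecaster argued that the two breaking bonds would differ in nature. It reasoned that the carbon-oxygen bond would be the shorter and stiffer one, with O1 staying strongly bonded to C3. The forecaster expected C4-C3 to lengthen more readily as C3 straightened. The forecaster concluded that C4-C3 would be considerably more stretched than C2-O1 at the transition state. The forecaster assumed that the methoxymethyl and ester groups would lower the barrier only mildly. The forecaster judged the height of the barrier by comparison with related bicyclic lactones. It reasoned that the diene would still be unfinished and the fragments still held together at the saddle point, so that the transition state should be central.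

Now we can turn to the calculation. What follows is electronic energy at B3LYP-D3(BJ)/def2-TZVP on geometries from B3LYP-D3(BJ)/def2-SVP in the gas phase wherever nothing else is named, with each barrier counted from the reactant at its lowest located minimum. The search ends at a saddle point with a single imaginary frequency of 472i cm-1, and the path has a single stage.

Take the carbon-carbon bond next. Along the path, the structure goes from a C4-C3 distance of 1.53 Å at the reactant end of the path to a C4-C3 distance of 1.76 Å at the transition state. The forecast of 2.35 Å for C4-C3 was 0.59 Å too long.

The carbon-oxygen bond gets the same treatment. Here the computed path runs from a C2-O1 distance of 1.45 Å at the reactant end of the path to a C2-O1 distance of 2.21 Å at the transition state. The forecast of 2.05 Å for C2-O1 was 0.16 Å too short.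

Lengths are one measure, and bond orders are another. The bond orders are of Wiberg's kind, in the IAO basis and the charges are IAO charges, at B3LYP-D3(BJ)/def2-SVP. The bond order of C2-O1 at the transition state, 0.25, is smaller than that of C4-C3, 0.62. Around the ring, the saddle point has a bond order of 1.25 for C4-C7 at the transition state, a bond order of 1.45 for C8-C2 and a bond order of 1.44 for C7-C8. In the departing bridge it has a bond order of 1.49 for O1-C3.

The charges on the bridge deserve a glance too. The oxygen carries -0.35 e on O1 at the reactant end of the path and -0.46 e on O1 at the transition state. Its carbon partner carries 0.52 e on C3 at the reactant end of the path and 0.53 e on C3 at the transition state.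

How far has each breaking bond come? C4-C3 stands at 34% of its change in bond order, and C2-O1 stands at 72% of its change in bond order. On average the two breaking bonds stand at 53% of their change in bond order, with a synchronicity of 0.64 at the transition state. The blind forecast that the transition state would be central holds: this is a central transition state.

As for the sequence, along the path C4-C3 lags behind C2-O1. The motion at the saddle point can be read as well: C4-C3 makes up 57% of the stretching of the two breaking bonds in the imaginary mode, and C2-O1 makes up 43% of the stretching of the two breaking bonds in the imaginary mode.

That leaves the energy. Overall, the step comes with a reaction energy in electronic energy between the separate, relaxed molecules of the two sides at B3LYP-D3(BJ)/def2-TZVP//B3LYP-D3(BJ)/def2-SVP in the gas phase that comes to -9.1 kcal/mol. Last comes the climb to the saddle point, your first question. On the geometries optimised at B3LYP-D3(BJ)/def2-SVP, the saddle point's and those of the minima on both sides, the barrier in electronic energy above the reactant at its lowest located minimum in the gas phase comes to 30.8 kcal/mol at B3LYP-D3(BJ)/def2-SVP, 30.6 kcal/mol at B3LYP/6-31G(d), 37.9 kcal/mol at M06-2X/6-311+G(d,p), 38.5 kcal/mol at M06-2X/def2-TZVP and 28.5 kcal/mol at B3LYP-D3(BJ)/def2-TZVP. The blind forecast of 31.0 kcal/mol for the barrier in electronic energy above the reactant at its lowest located minimum at B3LYP-D3(BJ)/def2-TZVP//B3LYP-D3(BJ)/def2-SVP in the gas phase was 2.5 kcal/mol too high. On the same geometries the more reliable ωB97M-V/def2-TZVP gives this step a barrier of 37.6 kcal/mol and a reaction energy of -1.2 kcal/mol.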